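Begin with me at the reactant end of the path, where every bond still stands as drawn. You have the whole step here: `C/[CH:4]=[CH:9]\[CH2:7][O:6]/[CH:2]=[CH:3]/c1cccc(C#N)c1>>C[C@H:4]([CH:9]=[CH2:7])[C@H:3](c1cccc(C#N)c1)[CH:2]=[O:6]`. As drawn, from left to right, this step is a Claisen-type [3,3]-sigmatropic rearrangement of an allyl vinyl or allyl aryl ether, sulfide or amine.

Read the left side with me. O6 is an ether oxygen with two carbons on it. On one side sits C2, double-bonded to C3, and C3 carries a phenyl ring with a cyano group. On the other side sits the methylene carbon C7, joined to C9, and C9 is double-bonded to C4, which bears a methyl group. Follow the chain C3, C2, O6, C7, C9, C4 and you have counted six atoms.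

Now look at the right side. C3 keeps its ring and now also holds C4, and C4 keeps its methyl group. C2 has become an aldehyde carbon, and C7 and C9 make up a terminal vinyl group. So C3-C4 forms and O6-C7 breaks. C2-O6 rises to a double bond, and C7-C9 rises to a double bond. C3-C2 drops to a single bond, and so does C9-C4. At the transition state the reacting atoms form a ring of six, and the calculation finds a boat: they lie roughly as in the boat form of cyclohexane.

You need two conventions for the walk along the path. The setting, unless another is named: electronic energy, B3LYP-D3(BJ)/def2-SVP, the gas phase, with a barrier measured from the minimum at the reactant end of the path. For the bonds, by bond order is meant the Wiberg bond order in the IAO basis.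

Where does the transition state lie? Early or late is judged here by the bond orders: on average the two forming and breaking bonds have come 44% of their way at the transition state (early under 40%, late over 60%), which makes it central; the place on the way, in per cent of the stretch, is a second measure. By that second measure, 39% of the stretch of the path in which the bonds change lies before the transition state.

Keep your eye on C3-C4 and O6-C7 at that place. 39% of the way along the stretch of the path in which the bonds change, the electronic energy at B3LYP-D3(BJ)/def2-SVP in the gas phase lies 29.7 kcal/mol above the minimum at the reactant end of the path; C3-C4 measures 2.52 Å (bond order 0.22), O6-C7 measures 2.06 Å (0.33). Which of the two has come further there? At the transition state, C3-C4 is less advanced than O6-C7.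

How high is the barrier? The path has a barrier that comes to 29.7 kcal/mol in electronic energy above the minimum at the reactant end of the path at B3LYP-D3(BJ)/def2-SVP in the gas phase. Beside it stands a barrier that comes to 36.2 kcal/mol in electronic energy above the minimum at the reactant end of the path at ωB97M-V/def2-TZVP//B3LYP-D3(BJ)/def2-SVP in the gas phase.

Do you see O6-C7 and C3-C4 change together, or one after the other? Along the path O6-C7 changes before C3-C4. In detail, O6-C7 is half changed at 30% of the stretch of the path in which the bonds change, and C3-C4 is half changed at 62% of that stretch.

Return now to C3-C4 and O6-C7 once more. 98% of the way along the stretch of the path in which the bonds change, the electronic energy at B3LYP-D3(BJ)/def2-SVP in the gas phase lies 6.1 kcal/mol above the minimum at the reactant end of the path; C3-C4 measures 1.72 Å (bond order 0.86), O6-C7 measures 2.58 Å (0.02). The point at 98% of that stretch is not the path's end: its energy stands 14.8 kcal/mol above the minimum at the product end of the path. The calculation gives a -8.7 kcal/mol reaction energy in electronic energy between the minima at the two ends of the path at B3LYP-D3(BJ)/def2-SVP in the gas phase.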